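The ethyl member: `CC[C@H:2]1[CH:6]=[C:9](C(F)(F)F)[O:5]1>>CC/[CH:2]=[CH:6]/[C:9](C(F)(F)F)=[O:5]`

The cyclopropyl member: `FC(F)(F)[C:9]1=[CH:6][C@@H:2](C2CC2)[O:5]1>>FC(F)(F)[C:9](/[CH:6]=[CH:2]/C1CC1)=[O:5]`

As drawn, from left to right, either reaction is a four-electron ring opening of a 2H-oxete.

What stays the same in both reactions is the reacting core. Each starting molecule holds a four-membered ring of three carbons and one oxygen: O5 is bonded to C2 and to C9, C2 is bonded to C6, and C6 is joined to C9 by a double bond. C9 carries a trifluoromethyl group, C6 a hydrogen, and C2 a hydrogen and one further group. In the ethyl member and the cyclopropyl member alike, O5-C2 breaks and the ring opens. C6-C2 rises to a double bond, O5-C9 rises to a double bond, and C9-C6 drops to a single bond. The one group that is changed is the substituent on C2, an atom of the breaking bond. The ethyl member has an ethyl group there, attached through its methylene carbon; the cyclopropyl member has a cyclopropyl group, attached through one carbon of its three-membered ring. Each product is an open-chain ketone with O5 as the carbonyl oxygen on C9, and its C6-C2 double bond is drawn trans, with the ethyl or the cyclopropyl group on C2.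

Which barrier is the lower is said only for gaps over 1.0 kcal/mol; no structure is optimised anew for either level: the geometries are those of B3LYP-D3(BJ)/def2-SVP; every barrier below is an electronic energy in the gas phase; a barrier means, for both members, the height above the reactant at its lowest located minimum. At B3LYP-D3(BJ)/def2-SVP the barrier is 22.4 kcal/mol for the ethyl member and 17.5 kcal/mol for the cyclopropyl member, a gap of 4.9 kcal/mol with the cyclopropyl member as the lower. At B3LYP-D3(BJ)/def2-TZVP the calculation gives 20.2 kcal/mol for the ethyl member and 15.1 kcal/mol for the cyclopropyl member; between the two lies a gap of 5.1 kcal/mol, the cyclopropyl member being the lower. Going from B3LYP-D3(BJ)/def2-SVP to B3LYP-D3(BJ)/def2-TZVP, the barrier of the ethyl member moves by -2.2 kcal/mol, that of the cyclopropyl member by -2.4 kcal/mol; the gap, the cyclopropyl member's barrier less the ethyl member's, goes from -4.9 kcal/mol to -5.1 kcal/mol: a move of 0.2 kcal/mol. Taking the counted pairs of the class together, 368 pairs of 264 reactions, 1.8 kcal/mol is the median size of a barrier's move and 0.3 kcal/mol that of a gap's; eight of ten gaps move by 0.6 kcal/mol or less; 296 of the pairs have a gap that is called at B3LYP-D3(BJ)/def2-SVP: at B3LYP-D3(BJ)/def2-TZVP the order is kept in 291 of these, turned round in none and too close to call in 5; this pair is one of those counted. Turning to a further pair of the class, the gap at B3LYP-D3(BJ)/def2-TZVP is estimated as the gap at B3LYP-D3(BJ)/def2-SVP, plus or minus 0.6 kcal/mol in eight cases of ten; a single barrier is another matter: its median move, 1.8 kcal/mol, is at least twice the gap's, 0.3 kcal/mol; the 0.6 kcal/mol comes from the spread of the gaps' moves and holds nothing of the error of either level. This pair's own move of the gap, 0.2 kcal/mol, lies within the 0.6 kcal/mol of eight in ten; the order of the two holds, with the cyclopropyl member the lower at B3LYP-D3(BJ)/def2-SVP as at B3LYP-D3(BJ)/def2-TZVP.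

How often such an estimate holds was counted on some computed cases of the class; for further cases it may hold less often.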